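`Fc1ccc([NH2+:4][BH3-:8])cc1.C[N:9]=[CH2:2]>>Fc1ccc([NH:4][BH2:8])cc1.C[NH:9][CH3:2]`

`CC(C)(C)[NH2+:4][BH3-:8].C[N:9]=[CH2:2]>>CC(C)(C)[NH:4][BH2:8].C[NH:9][CH3:2]`

The two reactions shown share their class: either one, taken from left to right as drawn, is a transfer of two hydrogens from an amine borane to an imine.

The 4-fluorophenyl member and the tert-butyl member have the same imine on the left-hand side, with a methyl group on N9 and a double bond between C2 and N9, and the same amine on the right-hand side, in which N9 carries the former H4 and two methyl groups. Beside the imine on the left stands the amine borane, where N4 bears H4 and a positive formal charge, and B8 bears H8 and a negative formal charge. Beside the amine on the right stands an aminoborane, with N4 and B8 free of formal charge. In both members H4-N9 forms and H8-C2 forms, H4-N4 breaks and B8-H8 breaks, and C2-N9 drops to a single bond. One group is changed between the members: N4 carries a 4-fluorophenyl group in the 4-fluorophenyl member and a tert-butyl group in the tert-butyl member. On each side of each reaction this group sits directly on N4, an atom whose bonds change, and in the same molecule as B8. In the 4-fluorophenyl member the fluorine stands further off, on the ring carbon opposite the one bonded to N4.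

A difference of 1.0 kcal/mol or less is too close to call; above that, the lower reaction energy is the more negative or less positive one; the four reaction energies are electronic energies, computed at B3LYP-D3(BJ)/def2-SVP; structures are not part of the comparison: reactants and products are the gas-phase ones in both media; both reaction energies are defined alike: the difference between the separate, relaxed molecules of the two sides, with the left-hand side subtracted. The 4-fluorophenyl member has a reaction energy of -35.1 kcal/mol in the gas phase, the tert-butyl member one of -28.7 kcal/mol: a difference of 6.4 kcal/mol, and the 4-fluorophenyl member lies lower. In a conductor-like polarizable continuum model of toluene the 4-fluorophenyl member shows a reaction energy of -29.8 kcal/mol, the tert-butyl member one of -23.9 kcal/mol, so that the 4-fluorophenyl member lies 5.9 kcal/mol lower. On paper, the tert-butyl member's reaction forwards and the 4-fluorophenyl member's backwards add up to an exchange, whose energy is the tert-butyl member's reaction energy less the 4-fluorophenyl member's. Putting the conductor-like model of toluene in place of the gas phase shifts the 4-fluorophenyl member's reaction energy by +5.3 kcal/mol and the tert-butyl member's by +4.8 kcal/mol; the difference was +6.4 kcal/mol and becomes +5.9 kcal/mol: a change of 0.5 kcal/mol. From 125 reactions of this class 151 pairs were formed and counted: by size, reaction energies shift by 6.0 kcal/mol in the median and differences change by 0.3 kcal/mol; eight in ten differences change by no more than 0.6 kcal/mol; a lower member is named in the gas phase in 95 pairs; in the conductor-like model of toluene that member stays lower in 93, gives way in none, and the call is too close in 2; that count includes this pair. For one more pair from the class, estimate the difference in the conductor-like model of toluene by the one in the gas phase; eight times out of ten the two lie within 0.6 kcal/mol; of the 95 ranked pairs the ranking survives in 93; single reaction energies are shifted at least twice as much, 6.0 kcal/mol against 0.3 kcal/mol in the median; what is measured is the change of medium, not the error of the continuum model. This pair's own difference changes by 0.5 kcal/mol between the two settings, within the rule's 0.6 kcal/mol; and the 4-fluorophenyl member keeps the lower reaction energy from the gas phase to the conductor-like model of toluene.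

How often such an estimate holds was counted on some computed cases of the class; for further cases it may hold less often.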